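The groups on the reacting atoms can be read from the reaction as drawn, `C/[CH:3]=[CH:1]/[CH:9]=[CH2:2].C/[N:5]=[CH:7]/c1ccoc1>>C[C@@H:3]1[CH:1]=[CH:9][CH2:2][C@@H:7](c2ccoc2)[N:5]1C`. The diene `[CH2:2]=[CH:9]/[CH:1]=[CH:3]/C` has a methyl group on C3 at one end and a methylene end at C2. The imine `C/[N:5]=[CH:7]/c1ccoc1` has a methyl group on N5 and a furyl group on C7. Neither C1 nor C9 carries a substituent. As drawn, from left to right, this step is a hetero-Diels-Alder reaction of a diene with a heterodienophile.

Two bonds form, C2-C7 and C3-N5. C9-C1 rises to a double bond, while C2-C9, C1-C3 and C7-N5 each drop to a single bond. The product `C[C@@H]1C=CC[C@@H](c2ccoc2)N1C` has a six-membered ring that holds the nitrogen. The path treated here is the exo one, and at its saddle point the reacting atoms form a ring of six atoms.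

The forecaster reasoned that neither partner was activated. It expected the imine to be a poor partner, with only a methyl group on nitrogen and no acid to bind there. The forecaster judged the diene to be a plain alkyl-substituted one. It expected the furyl group to stabilise the reactant somewhat and to give modest help at C7 in the transition state. The barrier should be typical of uncatalysed additions of imines, the reasoning ran, and the forecaster expected that in the gas phase.

The forecaster reasoned that two pi bonds were traded for two sigma bonds as a ring closed. It expected the new carbon-nitrogen bond to reward less than an all-carbon case would. It also expected the lost conjugation of the furyl group and the methyl groups to cost something. The forecaster concluded that the step should still be clearly downhill.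

Turning to the calculation, unless something else is named, an energy here is an electronic energy at ωB97M-V/def2-TZVP on geometries from B3LYP-D3(BJ)/def2-SVP in the gas phase and a barrier is counted from the separated molecules. For this saddle point the calculation gives a barrier that comes to 21.9 kcal/mol in electronic energy above the separated molecules at ωB97M-V/def2-TZVP//B3LYP-D3(BJ)/def2-SVP in the gas phase. The blind forecast of 31.0 kcal/mol for the barrier in electronic energy above the separated molecules at ωB97M-V/def2-TZVP//B3LYP-D3(BJ)/def2-SVP in the gas phase was 9.1 kcal/mol too high.

One saddle point can carry several numbers. With the saddle point and the minima on both sides kept as optimised at B3LYP-D3(BJ)/def2-SVP, the barrier in electronic energy above the separated molecules in the gas phase comes to 15.6 kcal/mol at B3LYP-D3(BJ)/def2-SVP, 20.6 kcal/mol at ωB97X-D/6-311+G(d,p), 18.4 kcal/mol at ωB97X-D/def2-SVP, 22.3 kcal/mol at ωB97X-D/def2-TZVP and 21.9 kcal/mol at ωB97M-V/def2-TZVP. The level of the geometries serves as the reference for the next three comparisons. Here, in electronic energy in the gas phase, the change from B3LYP-D3(BJ)/def2-SVP to ωB97X-D/def2-SVP//B3LYP-D3(BJ)/def2-SVP raises the barrier, counted from the separated molecules, by 2.8 kcal/mol. Likewise, in electronic energy in the gas phase, the change from B3LYP-D3(BJ)/def2-SVP to ωB97X-D/6-311+G(d,p)//B3LYP-D3(BJ)/def2-SVP raises the barrier, counted from the separated molecules, by 5.0 kcal/mol. Finally, in electronic energy in the gas phase, the change from B3LYP-D3(BJ)/def2-SVP to ωB97X-D/def2-TZVP//B3LYP-D3(BJ)/def2-SVP raises the barrier, counted from the separated molecules, by 6.7 kcal/mol.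

The medium is the last thing varied. The barrier, counted from the separated molecules, rises by 1.1 kcal/mol on the way from the gas phase into a conductor-like polarizable continuum model of toluene, at B3LYP-D3(BJ)/def2-SVP, in electronic energy. Next, the barrier, counted from the separated molecules, rises by 1.2 kcal/mol on the way from the gas phase into the SMD (solvation model based on density) continuum model of toluene, at B3LYP-D3(BJ)/def2-SVP, in electronic energy. The other solvent comes after that. There, the barrier, counted from the separated molecules, rises by 1.9 kcal/mol on the way from the gas phase into a conductor-like polarizable continuum model of acetonitrile, at B3LYP-D3(BJ)/def2-SVP, in electronic energy. Likewise, the barrier, counted from the separated molecules, rises by 1.6 kcal/mol on the way from the gas phase into the SMD (solvation model based on density) continuum model of acetonitrile, at B3LYP-D3(BJ)/def2-SVP, in electronic energy.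

The step leads to the ring. The path ends with a reaction energy of -22.5 kcal/mol in electronic energy between the minima at the two ends of the path at B3LYP-D3(BJ)/def2-SVP in the gas phase. It also shows a reaction energy of -26.4 kcal/mol in electronic energy between the minima at the two ends of the path at ωB97M-V/def2-TZVP//B3LYP-D3(BJ)/def2-SVP in the gas phase. The two sides show a reaction energy of -29.8 kcal/mol in electronic energy between the separate, relaxed molecules of the two sides at ωB97M-V/def2-TZVP//B3LYP-D3(BJ)/def2-SVP in the gas phase. The blind forecast of -22.0 kcal/mol for the reaction energy in electronic energy between the separate, relaxed molecules of the two sides at ωB97M-V/def2-TZVP//B3LYP-D3(BJ)/def2-SVP in the gas phase was 7.8 kcal/mol too high.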